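In `COC(=O)C[C:4]1=[CH:2][C@H:1](C)[S:3](=O)(=O)[CH2:7]1>>COC(=O)C[C:4](/[CH:2]=[CH:1]\C)=[CH2:7].O=[S:3]=O`, the saturated ring carbon C1 carries a methyl group and one hydrogen and is a stereocentre; its ring neighbours are S3 and C2. S3 bears two oxo groups and is also bonded to C7, a methylene carbon. C2 carries one hydrogen and is joined by the ring double bond to C4, whose substituent is a methylene unit attached to a methyl ester group; C4 has C7 as its other ring neighbour. The reactant is a cyclic sulfone, and its five-membered ring holds one sulfur and four carbon atoms. In the reaction, C1-S3 and C7-S3 break, and S3 departs with its two oxygen atoms as a molecule of sulfur dioxide. The ring is gone, and the organic product is an open-chain conjugated diene: C1-C2 rises to a double bond, drawn in the (Z) form, C4-C7 rises to a double bond that makes C7 a terminal methylene group, and C2-C4 drops to a single bond.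

We have computed 35 reactions of this reaction's class ourselves and counted them into a card (the numbers of one class's reactions, counted together); as drawn, each of them is a cheletropic loss of sulfur dioxide from a 3-sulfolene to a diene; all of them start from a 3-sulfolene with a methyl group on a saturated ring carbon and a group on a double-bond carbon; the card takes, of each reaction, the path that forms the new stereogenic double bond in the (Z) form. The card's reactions differ from one another in the group on the double-bond carbon farther from the methyl group; in all else that is drawn they are alike. The level is ωB97M-V/def2-TZVP//B3LYP-D3(BJ)/def2-SVP in the gas phase, the energies are electronic, and a barrier counts from the minimum at the reactant end of the path. Eight of ten barriers of the card lie between 36.5 kcal/mol and 39.0 kcal/mol; the median is 37.7 kcal/mol. On its own members, one left out at a time, the card's estimate errs by 0.9 kcal/mol on the mean and stays within two kcal/mol for 94% of them. Without this reaction in the count the card's median, its estimate, is 37.7 kcal/mol. The barrier that the calculation finds for this reaction is 36.7 kcal/mol. Of the card's barriers eight in ten fill a range, and this one lies inside it. The estimate missed by 1.0 kcal/mol, too high; that is about as large as the card's mean error of 0.9 kcal/mol. For the two breaking bonds the card keeps two counts: one of the shorter and one of the longer in each reaction; at the saddle point, in eight of ten of the card's reactions the shorter breaking bond (C7-S3 here) measures between 2.16 Å and 2.30 Å; the card's estimate is 2.24 Å, the calculated length 2.25 Å; in eight of ten of the card's reactions the longer breaking bond (C1-S3 here) measures between 2.42 Å and 2.52 Å; the card's estimate is 2.47 Å, the calculated length 2.46 Å.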